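I start with what is drawn. The reactant is `CC(=O)N(C)[C:7]([S:1][CH2:3][CH:5]=[CH2:6])=[CH2:9]`. C7 carries three things: the sulfur S1, the methylene end C9 through a double bond, and a nitrogen that bears a methyl group and an acetyl group. S1 is tied to an allyl chain, C3 then C5 then C6. The product is `CC(=O)N(C)[C:7](=[S:1])[CH2:9][CH2:6][CH:5]=[CH2:3]`.

Now I trace the bonds. C9-C6 forms. S1-C3 breaks. C7-S1 rises to a double bond, and C3-C5 rises to a double bond. C9-C7 drops to a single bond, and C5-C6 drops to a single bond. The reacting atoms S1, C3, C5, C6, C9 and C7 close a ring of six atoms at the transition state, and its shape is a chair.

What would one say from the structures alone? The forecaster reasoned that the nitrogen on C7 feeds electron density into the double bond to C9 and so should ease the bond formation. It thought that the acetyl group would temper this by competing for the lone pair. The forecaster argued that the sulfur-carbon bond to be broken is weak, and that the nitrogen should stabilise the thiocarbonyl group as it appears. The climb was expected to be easier than for a plain allyl vinyl ether. For the energy balance, the forecaster reasoned that a carbon-carbon single bond and a thiocarbonyl group are bought with a sulfur-carbon single bond and a carbon-carbon double bond. It thought that conjugation in the product should outweigh the conjugation given up in the reactant, so the step should be clearly downhill.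

I need a convention before any energy: the level is ωB97M-V/def2-TZVP//B3LYP-D3(BJ)/def2-SVP in the gas phase and the energies are given in electronic energy, unless something else is named; a barrier is counted from the reactant at its lowest located minimum. For the height of the saddle point I get a barrier in electronic energy above the reactant at its lowest located minimum at ωB97M-V/def2-TZVP//B3LYP-D3(BJ)/def2-SVP in the gas phase that comes to 25.3 kcal/mol. The blind forecast of 21.0 kcal/mol for the barrier in electronic energy above the reactant at its lowest located minimum at ωB97M-V/def2-TZVP//B3LYP-D3(BJ)/def2-SVP in the gas phase came out 4.3 kcal/mol too low. On the balance between the two sides, the blind forecast of -15.0 kcal/mol for the reaction energy in electronic energy between the separate, relaxed molecules of the two sides at ωB97M-V/def2-TZVP//B3LYP-D3(BJ)/def2-SVP in the gas phase came out 6.0 kcal/mol too low.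

Next, the starting point of the count. There is a second one, and from it the calculation finds a barrier in electronic energy above the minimum at the reactant end of the path at ωB97M-V/def2-TZVP//B3LYP-D3(BJ)/def2-SVP in the gas phase that comes to 23.0 kcal/mol.

Then the level of theory, geometries kept as they are: on the geometries optimised at B3LYP-D3(BJ)/def2-SVP, the saddle point's and those of the minima on both sides, the barrier in electronic energy above the reactant at its lowest located minimum in the gas phase comes to 19.1 kcal/mol at B3LYP-D3(BJ)/def2-SVP, 20.1 kcal/mol at B3LYP-D3(BJ)/def2-TZVP, 21.9 kcal/mol at M06-2X/6-31G(d), 20.3 kcal/mol at PBE0-D3(BJ)/def2-TZVP and 25.3 kcal/mol at ωB97M-V/def2-TZVP. I take the shifts one at a time. Going from B3LYP-D3(BJ)/def2-SVP to B3LYP-D3(BJ)/def2-TZVP//B3LYP-D3(BJ)/def2-SVP, in electronic energy in the gas phase, moves the barrier, counted from the reactant at its lowest located minimum, by 0.9 kcal/mol, which counts as about the same. Going from B3LYP-D3(BJ)/def2-SVP to PBE0-D3(BJ)/def2-TZVP//B3LYP-D3(BJ)/def2-SVP, in electronic energy in the gas phase, raises the barrier, counted from the reactant at its lowest located minimum, by 1.2 kcal/mol. Going from B3LYP-D3(BJ)/def2-SVP to M06-2X/6-31G(d)//B3LYP-D3(BJ)/def2-SVP, in electronic energy in the gas phase, raises the barrier, counted from the reactant at its lowest located minimum, by 2.7 kcal/mol.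

The medium comes at the end. For toluene, going from the gas phase to a conductor-like polarizable continuum model of toluene at B3LYP-D3(BJ)/def2-SVP, in electronic energy, moves the barrier, counted from the reactant at its lowest located minimum, by 0.5 kcal/mol, which counts as about the same. With the other toluene model, going from the gas phase to the SMD (solvation model based on density) continuum model of toluene at B3LYP-D3(BJ)/def2-SVP, in electronic energy, moves the barrier, counted from the reactant at its lowest located minimum, by 0.9 kcal/mol, which counts as about the same. For acetonitrile, going from the gas phase to a conductor-like polarizable continuum model of acetonitrile at B3LYP-D3(BJ)/def2-SVP, in electronic energy, lowers the barrier, counted from the reactant at its lowest located minimum, by 1.1 kcal/mol. Going from the gas phase to the SMD (solvation model based on density) continuum model of acetonitrile at B3LYP-D3(BJ)/def2-SVP, in electronic energy, lowers the barrier, counted from the reactant at its lowest located minimum, by 1.4 kcal/mol.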